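In `COC(OC)[C:3]1=[CH:8][CH2:4][O:5][S@@:9](=O)[CH2:1]1>>COC(OC)[C:3]([CH:8]=[CH2:4])=[CH2:1].O=[S:9]=[O:5]` the bonds C1-S9 and C4-O5 have to break, C1-C3, C8-C4 and O5-S9 each rise to a double bond, and C3-C8 drops to a single bond. The step drawn here, read from left to right, is a retro-hetero-Diels-Alder loss of sulfur dioxide from a sultine to a diene.

The reactant `COC(OC)[C:3]1=[CH:8][CH2:4][O:5][S@@:9](=O)[CH2:1]1` is a ring of six atoms as drawn, running from C1 through C3, C8, C4, O5 and S9 and back to C1. Its one carbon-carbon double bond is C3-C8. C8 bears a single hydrogen, and C3 bears the one substituent on a ring carbon, a dimethoxymethyl group, whose central carbon carries two methoxy groups and a hydrogen. None of the bonds of that group stands among those that change. C1 and C4 are both methylene carbons: C1 lies between C3 and the sulfur, C4 between C8 and the ring oxygen O5. S9 is bonded to C1 and O5 and carries a further oxygen outside the ring, and as drawn it is a stereocentre. In the calculation the reacting atoms at the saddle point form a ring of six atoms, and the transition state is endo.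

What is new on the right is the open-chain diene `[CH2:4]=[CH:8][C:3](=[CH2:1])C(OC)OC`, with methylene ends at C1 and C4 and the dimethoxymethyl group on C3, and beside it `O=[S:9]=[O:5]`, in which S9 bears O5 and the former outer oxygen as two double bonds and is no longer a stereocentre.

The geometries come from B3LYP-D3(BJ)/def2-SVP; the barriers, electronic energies in the gas phase, count from the reactant at its lowest located minimum. This step's barrier is 25.7 kcal/mol at M06-2X/def2-TZVP and 25.1 kcal/mol at ωB97M-V/def2-TZVP: it moves by -0.6 kcal/mol. In its class, 105 steps computed alike, the same change comes to -0.4 kcal/mol in the median and to between -1.0 kcal/mol and +0.3 kcal/mol in eight of ten: this step lies inside that span. A small median move, -0.4 kcal/mol: what counts on a next step of this class computed alike is the allowance, 0.7 kcal/mol around the barrier at M06-2X/def2-TZVP with the median added: it held in eight of ten or more of these steps. This step's own sum, 25.3 kcal/mol, misses its barrier at ωB97M-V/def2-TZVP by 0.2 kcal/mol: within the allowance; with nothing added the two barriers lie 0.6 kcal/mol apart; this step is itself among the 105 steps counted.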